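`COC(=O)[CH:5]=[N+:6]=[N-:2].CN(C)[CH:7]=[CH2:4]`

Two bonds have to be made: C5-C4 forms and N2-C7 forms. None is broken outright. The partners are `COC(=O)[CH:5]=[N+:6]=[N-:2]`, which bears a methyl ester group on C5, and `CN(C)[CH:7]=[CH2:4]`, which bears a dimethylamino group on C7.

What happens to the bonds that already exist? As drawn, C5-N6 drops to a single bond, and C4-C7 drops to a single bond as well. The product `COC(=O)[C@H:5]1[N:6]=[N:2][C@H:7](N(C)C)[CH2:4]1` is a ring of five members in which the two nitrogen atoms stay joined by a double bond.

Which atoms take part at the saddle point? C5, N6, N2, C7 and C4, the reacting atoms, form a ring of five atoms there, and the ester carbonyl group is s-trans to the C5-N6 bond.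

Where do the structures come from? The saddle point and the minima on both sides were optimised at B3LYP-D3(BJ)/def2-SVP, and each of the other levels is a single point on those structures.

How high is the barrier at the level of the geometries? A convention is needed before any energy is named: energies are given in electronic energy at B3LYP-D3(BJ)/def2-SVP in the gas phase, unless something else is named, and a barrier is counted from the separated molecules. The climb to the saddle point comes out as a barrier of 18.3 kcal/mol in electronic energy above the separated molecules at B3LYP-D3(BJ)/def2-SVP in the gas phase.

What do the other levels give for the same climb? One of them yields a barrier of 21.8 kcal/mol in electronic energy above the separated molecules at ωB97X-D/def2-SVP//B3LYP-D3(BJ)/def2-SVP in the gas phase. With the same name of functional and another basis set, the result is a barrier of 22.1 kcal/mol in electronic energy above the separated molecules at ωB97X-D/6-311+G(d,p)//B3LYP-D3(BJ)/def2-SVP in the gas phase. The remaining level returns a barrier of 23.2 kcal/mol in electronic energy above the separated molecules at ωB97M-V/def2-TZVP//B3LYP-D3(BJ)/def2-SVP in the gas phase.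

What does the step release or cost? At the level of the geometries the calculation finds a -23.0 kcal/mol reaction energy in electronic energy between the separate, relaxed molecules of the two sides at B3LYP-D3(BJ)/def2-SVP in the gas phase. The single points give a -30.2 kcal/mol reaction energy in electronic energy between the separate, relaxed molecules of the two sides at ωB97X-D/def2-SVP//B3LYP-D3(BJ)/def2-SVP in the gas phase, then a -29.1 kcal/mol reaction energy in electronic energy between the separate, relaxed molecules of the two sides at ωB97X-D/6-311+G(d,p)//B3LYP-D3(BJ)/def2-SVP in the gas phase. Next to these stands a -29.8 kcal/mol reaction energy in electronic energy between the separate, relaxed molecules of the two sides at ωB97M-V/def2-TZVP//B3LYP-D3(BJ)/def2-SVP in the gas phase.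

How does each barrier stand against that of the geometries' own level? Going from B3LYP-D3(BJ)/def2-SVP to ωB97X-D/def2-SVP//B3LYP-D3(BJ)/def2-SVP, in electronic energy in the gas phase, raises the barrier, counted from the separated molecules, by 3.5 kcal/mol. Going from B3LYP-D3(BJ)/def2-SVP to ωB97X-D/6-311+G(d,p)//B3LYP-D3(BJ)/def2-SVP, in electronic energy in the gas phase, raises the barrier, counted from the separated molecules, by 3.9 kcal/mol. Going from B3LYP-D3(BJ)/def2-SVP to ωB97M-V/def2-TZVP//B3LYP-D3(BJ)/def2-SVP, in electronic energy in the gas phase, raises the barrier, counted from the separated molecules, by 4.9 kcal/mol.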